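In `C=[CH:2][CH:5](O)[CH:8](O)[OH:3]>>O/[CH:8]=[CH:5]\O.C=[CH:2][OH:3]`, the reactant `C=[CH:2][CH:5](O)[CH:8](O)[OH:3]` is a chain of four carbons with three hydroxyl groups: two on the end carbon C8, one of them the labelled O3, and one on its neighbour C5, which also bears a vinyl group through C2. A carbon-oxygen bond forms, a carbon-carbon bond breaks, a carbon-oxygen bond breaks and a carbon-carbon single bond becomes a double bond: this step and the other members of its class, steps that start from one molecule, taken from two public data sets and computed anew, share this pattern of bonds. Of a structure only the changing bonds, and which of them have an atom in common, decide on membership; 10 non-hydrogen atoms is the largest member's size.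

What stands at each reacting atom as drawn? C8 bears two oxygens, O3 and an unlabelled hydroxyl oxygen. C5 stands between C8 and C2 and bears the third hydroxyl group. C2 bears no oxygen and has its double bond to the methylene end of the chain.

Which bonds change? O3 moves from C8 to C2: C8-O3 breaks and C2-O3 forms. C5-C2 breaks as well, and this cuts the carbon chain in two.

What do the reacting atoms form at the saddle point? There, C2, C5, C8 and O3 form a ring of four atoms.

What comes out? One molecule gives two. C8-C5 rises to a double bond, with one hydroxyl group now on each of its carbons: this is the enediol `O/C=C\O`. C2 now bears O3 as a hydroxyl group, next to its double bond: this is vinyl alcohol `C=CO`.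

On geometries from B3LYP-D3(BJ)/def2-SVP throughout: electronic energies in the gas phase, with barriers from the minimum at the reactant end of the path.

-0.5 kcal/mol: by so much this step's barrier moves from B3LYP/def2-SVP, 76.0 kcal/mol, to B3LYP-D3(BJ)/def2-SVP, 75.5 kcal/mol. Its class, 343 steps computed alike, has a median of -0.1 kcal/mol for that change, with eight of ten from -0.8 kcal/mol to +0.4 kcal/mol: this step lies inside that span. A small median move, -0.1 kcal/mol: the allowance is what to mind; what carries over to a next step computed alike is the barrier at B3LYP/def2-SVP plus the class's median, with an allowance of 0.7 kcal/mol, as an estimate of the barrier at B3LYP-D3(BJ)/def2-SVP: of the steps counted, eight of ten or more bear that out. This step's own two misses: 0.5 kcal/mol with nothing added, 0.4 kcal/mol with the median added (75.9 kcal/mol against 75.5 kcal/mol); the second is within the allowance. The 343 steps counted include this step.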